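The bonds to be made and broken are read from the labels of the drawn reaction, `COC[C:10]1=[C:5](c2ccccc2)[O:4][C:9](=[O:8])[C:3]1=[O:2]>>COC[C:10]([C:5](c1ccccc1)=[O:4])=[C:3]=[O:2].[C-:9]#[O+:8]`. As drawn, from left to right, this step is a loss of carbon monoxide from a furan-2,3-dione to an alpha-oxoketene. Between the two sides, O4-C9 and C9-C3 break, and no two atoms that are unconnected on the left are bonded on the right. The reactant `COC[C:10]1=[C:5](c2ccccc2)[O:4][C:9](=[O:8])[C:3]1=[O:2]` is built on a five-membered ring of O4, C5, C10, C3 and C9, with O4 as its one ring oxygen. C9 is bonded to O4 and C3 and carries O8 by a double bond. C3 is bonded to C9 and C10 and carries O2 by a double bond, which places two carbonyl carbons next to each other in the ring. C10 and C5 are the two carbons of the ring double bond. C5, bonded to O4, bears the phenyl group, and C10 bears the methoxymethyl group. On the right stand two molecules. The open-chain `COC[C:10]([C:5](c1ccccc1)=[O:4])=[C:3]=[O:2]` has the phenyl ring as its one ring. C10-C5 drops to a single bond, C3-C10 rises to a double bond, and O4-C5 rises to a double bond. C5 is now a ketone carbon, bonded to O4, C10 and the phenyl group, and C3, with double bonds to C10 and O2, is the ketene carbon. The second product, `[C-:9]#[O+:8]`, is carbon monoxide, made up of C9 and O8. It is drawn with a triple bond between these two atoms, a formal negative charge on C9 and a formal positive charge on O8. The geometries come from B3LYP-D3(BJ)/def2-SVP and stay the same at both levels; the energies are electronic, in the gas phase; by reaction energy is meant the difference between the separate, relaxed molecules of the two sides. For this step the calculation gives a reaction energy of 22.3 kcal/mol at B3LYP/def2-SVP and of 25.5 kcal/mol at B3LYP-D3(BJ)/def2-SVP: the reaction energy shifts by +3.2 kcal/mol. In this class, with 350 steps counted, the same change of level shifts the reaction energy by +3.0 kcal/mol in the median, by +2.6 kcal/mol to +3.2 kcal/mol in eight of ten; this step, one of those counted, lies at the upper end of that span. With a further step of this class in hand, its reaction energy at B3LYP/def2-SVP plus 3.0 kcal/mol stands for the one at B3LYP-D3(BJ)/def2-SVP, give or take 0.4 kcal/mol, that span's farthest reach from its median; that margin is on the change of level alone. This step by the rule: 22.3 kcal/mol plus 3.0 kcal/mol comes to 25.3 kcal/mol; the value computed at B3LYP-D3(BJ)/def2-SVP is 25.5 kcal/mol; the difference, 0.2 kcal/mol, is inside the margin. On the same geometries the more reliable ωB97M-V/def2-TZVP gives this step a reaction energy of +16.6 kcal/mol.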